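What sits at the reacting atoms? The two molecules on the left are the same compound, chloroketene: a terminal carbon with one chlorine and one hydrogen, joined by a double bond to a central carbon, which in turn has a double bond to oxygen. The reaction as drawn is `O=[C:4]=[CH:9]Cl.ClC=[C:8]=[O:7]>>O=[C:4]1[C@@H:9](Cl)/[C:8](=C\Cl)[O:7]1`. The step drawn here, read from left to right, is a [2+2] cycloaddition of two ketenes to a 4-alkylidene beta-lactone (the diketene type).

Which atoms does each partner bring? One molecule, `O=[C:4]=[CH:9]Cl`, has its central carbon labelled C4 and its terminal carbon labelled C9, so the chlorine and the hydrogen stand on C9. The oxygen on C4 carries no label. The other molecule, `ClC=[C:8]=[O:7]`, has its central carbon labelled C8 and the oxygen on that carbon labelled O7. Its terminal carbon, with its chlorine and hydrogen, carries no label.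

Which bonds change? Two bonds form, and each joins one molecule to the other. C9-C8 is a new bond between a terminal carbon and a central carbon. C4-O7 is a new bond between a central carbon and an oxygen. C9-C4 drops to a single bond, and C8-O7 drops to a single bond. One partner thus reacts through its carbon-carbon double bond, the other through its carbon-oxygen double bond.

What is new in the product? The structure `O=[C:4]1[O:7]/[C:8](=C/Cl)[C@@H:9]1Cl` holds a four-membered ring of C4, C9, C8 and O7. C4 bears the unlabelled oxygen as a carbonyl group, and C9 is a stereocentre with its chlorine and hydrogen. C8 bears a double bond outside the ring to the unlabelled carbon with its chlorine and hydrogen.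

Both barriers are electronic energies in the gas phase, counted from the separated molecules, on geometries from B3LYP-D3(BJ)/def2-SVP. This step's barrier reads 13.7 kcal/mol at B3LYP-D3(BJ)/def2-SVP and 15.4 kcal/mol at B3LYP-D3(BJ)/def2-TZVP, a move by +1.7 kcal/mol. That move has a median of +2.5 kcal/mol in its class (266 steps computed alike) and runs from +1.2 kcal/mol to +3.4 kcal/mol in eight of ten: this step lies inside that span. A next step of this class computed alike: its barrier at B3LYP-D3(BJ)/def2-SVP plus the class's median, give or take 1.3 kcal/mol, is what to expect at B3LYP-D3(BJ)/def2-TZVP: it held in eight of ten or more of these steps. This step's own sum, 16.2 kcal/mol, misses its barrier at B3LYP-D3(BJ)/def2-TZVP by 0.8 kcal/mol: within the allowance.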